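`COC(=O)[C:8]1=[C:3](c2ccccc2Cl)[C@H:9]2O[C@@H:4]1[CH:7]=[CH:2]2`

Groups on the drawing: the methyl ester sits on C8 and the ortho-chlorophenyl ring sits on its neighbour C3, in this labelled step: `COC(=O)[C:8]1=[C:3](c2ccccc2Cl)[C@H:9]2O[C@@H:4]1[CH:7]=[CH:2]2>>COC(=O)[c:8]1[c:3](-c2ccccc2Cl)[cH:9]o[cH:4]1.[CH:2]#[CH:7]`. As drawn, from left to right, this step is a retro-Diels-Alder loss of an alkyne from a 7-oxanorbornadiene to a furan.

The reactant is a bicycle, a six-membered carbon ring bridged across by one oxygen. C9 and C4 are the bridgeheads. Each of them carries one hydrogen and the bridging oxygen. C9 is bonded to C3 and C2, and C4 is bonded to C8 and C7. Two double bonds stand in the carbon ring: C3-C8, which carries both substituents, and C7-C2, whose two carbons carry one hydrogen each and nothing else. The chlorine stands on the aryl ring, ortho to the carbon attached to C3.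

Two bonds break: C9-C2 and C4-C7. These are the two ring bonds that tie the unsubstituted two-carbon unit to the bridgeheads. C9-C3 gains double-bond character, C8-C4 gains double-bond character, and C3-C8 drops to a single bond in the drawing of the furan with alternating bonds. C7-C2, a double bond in the reactant, ends as the triple bond of the acetylene that leaves. The drawing joins no pair of atoms that was unlinked in the reactant. The bridging oxygen keeps its bonds to C9 and C4, and the ester and aryl groups stay on C8 and C3. What is new is a five-membered furan ring, with the old bridge as its oxygen and a hydrogen on each of C9 and C4.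

Gas phase, electronic energies, barriers from the reactant at its lowest located minimum; the geometries come from B3LYP-D3(BJ)/def2-SVP. This step's barrier is 37.5 kcal/mol at B3LYP-D3(BJ)/def2-SVP and 36.1 kcal/mol at B3LYP-D3(BJ)/def2-TZVP: it moves by -1.4 kcal/mol. Among the 193 steps of its class computed alike the median move is -1.6 kcal/mol; between -2.4 kcal/mol and -1.2 kcal/mol lie eight of ten: this step lies inside that span. In eight of ten or more of these steps the class's median, added to the barrier at B3LYP-D3(BJ)/def2-SVP, gave the barrier at B3LYP-D3(BJ)/def2-TZVP to within 0.8 kcal/mol: on a next step of the class computed alike allow for that much. On this step itself 37.5 kcal/mol with the median added gives 35.9 kcal/mol, 0.2 kcal/mol from the 36.1 kcal/mol at B3LYP-D3(BJ)/def2-TZVP: within that allowance; with nothing added the two barriers lie 1.4 kcal/mol apart; this step is itself among the 193 steps counted.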